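Bonds to make and break in `[N-:8]=[N+:2]=[O:1].CCC[C:3]#[C:9]C>>CCC[c:3]1[o:1][n:2][n:8][c:9]1C`: O1-C3 and N8-C9 form, and none breaks.

The step drawn here, read from left to right, is a 1,3-dipolar cycloaddition of nitrous oxide to an alkyne.

Nitrous oxide is an open chain of three atoms, N8, N2 and O1, with N2 in the middle. As drawn, N2 carries a formal plus charge, N8 carries a formal minus charge and O1 is neutral. The alkyne is a chain of six carbons with the triple bond between C3 and C9. C3 bears a propyl group and C9 bears a methyl group. The oxygen end of the chain bonds to the propyl-bearing carbon, and the terminal nitrogen bonds to the methyl-bearing carbon. The product is a five-membered ring running O1, N2, N8, C9, C3 and back to O1. It is drawn with no formal charges.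

The barriers told here are electronic energies, all at B3LYP-D3(BJ)/def2-SVP; the zero of every barrier is the separated molecules; the structures are the gas-phase ones throughout, and a solvent model is laid on them in single-point calculations. This step has a barrier of 23.6 kcal/mol in the gas phase and one of 25.1 kcal/mol in a conductor-like polarizable continuum model of acetonitrile: the change of medium shifts the barrier by +1.5 kcal/mol. Looking at all 99 counted steps of this class, the median shift of the barrier is +1.7 kcal/mol; eight of ten lie between +1.3 kcal/mol and +2.3 kcal/mol; this step, itself counted, lies within that span. For a further step that belongs to this class, add 1.7 kcal/mol to its barrier in the gas phase to estimate the one in the conductor-like model of acetonitrile, the margin being 0.6 kcal/mol (so far does the span reach from its median); such a margin leaves the continuum model's own error aside. Carried out on this step, the rule gives 23.6 kcal/mol plus 1.7 kcal/mol, that is 25.3 kcal/mol; the calculation in the conductor-like model of acetonitrile gives 25.1 kcal/mol; the gap, 0.2 kcal/mol, lies inside the margin; without the 1.7 kcal/mol of the rule the gap is 1.5 kcal/mol.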